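`C[N+:4]([CH-:1][C:6](C(F)(F)F)=[CH2:8])=[CH2:7]>>C[N:4]1[CH:1]=[C:6](C(F)(F)F)[CH2:8][CH2:7]1`

`CC(C)(C)O[C:6](=[CH2:8])[CH-:1][N+:4](C)=[CH2:7]>>CC(C)(C)O[C:6]1=[CH:1][N:4](C)[CH2:7][CH2:8]1`

Taken from left to right as drawn, each of the two reactions is a 1,5-electrocyclisation of a C-vinyl azomethine ylide.

Both reactions are built on the same chain of five atoms, C7, N4, C1, C6 and C8, with a methyl group on N4. On the left-hand side of the trifluoromethyl member and of the tert-butoxy member stands an open-chain molecule: N4 carries a formal positive charge and a double bond to the methylene end C7, C1 carries a formal negative charge, and C6 has a double bond to the methylene end C8. On the right-hand side of each member stands a neutral five-membered ring. The new bond C7-C8 closes that ring, and the left-hand side has no such bond. N4-C7 drops to a single bond, C6-C8 drops to a single bond, and C1-C6 rises to a double bond. The one group that is changed stands on C6: a trifluoromethyl group, bound through its carbon, in the trifluoromethyl member, and a tert-butoxy group, bound through its oxygen, in the tert-butoxy member. On both sides of each reaction, the group therefore sits on an atom whose bonds change, one bond away from C8, an end of the new bond. In the ring, C6 lies between C1 and C8.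

The level B3LYP-D3(BJ)/def2-SVP and the gas phase are common to the four reaction energies; a difference of 1.0 kcal/mol or less is too close to call; above that, the lower reaction energy is the more negative or less positive one; the same structures, optimised at B3LYP-D3(BJ)/def2-SVP, are used for both kinds of energy, and the harmonic frequencies come from that level; a reaction energy is, for both members, the difference between the reactant and the product, each at its lowest located minimum, left-hand side subtracted from right-hand side; the conditions behind a free energy are an ideal gas at 1 atm for each molecule, and 298.15 K.

The reaction energies in electronic energy are -41.1 kcal/mol (the trifluoromethyl member) and -35.6 kcal/mol (the tert-butoxy member): the trifluoromethyl member is lower in reaction energy by 5.5 kcal/mol.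

In free energy the trifluoromethyl member shows a reaction energy of -38.2 kcal/mol, the tert-butoxy member one of -32.8 kcal/mol; the trifluoromethyl member's reaction energy is the lower of the two, by 5.4 kcal/mol.

The tert-butoxy member's reaction energy less the trifluoromethyl member's equals the energy of an exchange on paper, in which the tert-butoxy member's reaction runs forwards and the trifluoromethyl member's backwards.

The shifts from electronic energy to free energy are +2.9 kcal/mol (the trifluoromethyl member) and +2.8 kcal/mol (the tert-butoxy member); the difference between the two changes by 0.1 kcal/mol, from +5.5 kcal/mol to +5.4 kcal/mol.

For 154 counted pairs from 112 reactions of the class, a reaction energy shifts by 2.7 kcal/mol in the median, a difference by 0.3 kcal/mol (sizes only); eight in ten differences change by 0.8 kcal/mol at most; a lower member is named in electronic energy in 132 pairs; in free energy that member stays lower in 125, gives way in none, and the call is too close in 7; this pair is one of the pairs counted for the class.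

For one more pair from the class, carry the difference in electronic energy over unchanged; eight times out of ten the difference in free energy lies within 0.8 kcal/mol of that; the lower member stays the lower in 125 of 132 pairs that can be ranked; single reaction energies are shifted at least twice as much, 2.7 kcal/mol against 0.3 kcal/mol in the median; agreement between the two settings is counted; the accuracy of the harmonic treatment is a separate matter.

This pair: a change of 0.1 kcal/mol in the difference, within the 0.8 kcal/mol that covers eight pairs in ten; in electronic energy as in free energy, the lower reaction energy belongs to the trifluoromethyl member.

How often such an estimate holds was counted on some computed cases of the class; for further cases it may hold less often.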